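How high is the barrier of this step, when one and the same saddle point seems to be quoted as several different numbers?

Start with what sits on the reacting atoms in `Fc1cc(F)cc([C:1]#[N+:9][S-:6])c1.FC(F)(F)[C:7]#[CH:2]>>Fc1cc(F)cc(-[c:1]2[n:9][s:6][cH:2][c:7]2C(F)(F)F)c1`. C1 carries the difluorophenyl ring and is triply bonded to N9, which bears the positive formal charge. S6, with the negative formal charge, hangs on N9. In the alkyne, C7 carries the trifluoromethyl group and C2 carries the hydrogen. C1-C7 and S6-C2 are the new bonds. The product as drawn holds a five-membered ring with nitrogen and sulfur side by side.

As drawn, from left to right, this step is a 1,3-dipolar cycloaddition of a nitrile sulfide to an alkyne.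

The forecaster reasoned that the nitrile sulfide was an intrinsically reactive partner and that the trifluoromethyl group activated the alkyne; it expected a low barrier on those two counts. The forecaster reasoned that a weak dipole and the pi bonds of the alkyne would be traded for a conjugated ring, and it expected a very strongly downhill reaction.

Now for the number itself. Barriers are counted from the separated molecules; unless something else is named they are given in electronic energy, in the gas phase, at ωB97M-V/def2-TZVP//B3LYP-D3(BJ)/def2-SVP. The calculation finds a 6.6 kcal/mol barrier in electronic energy above the separated molecules at ωB97M-V/def2-TZVP//B3LYP-D3(BJ)/def2-SVP in the gas phase. The blind forecast of 14.0 kcal/mol for the barrier in electronic energy above the separated molecules at ωB97M-V/def2-TZVP//B3LYP-D3(BJ)/def2-SVP in the gas phase was 7.4 kcal/mol too high.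

From here, take one kind of energy at a time. Zero-point energy comes first, with a 7.0 kcal/mol barrier in electronic energy with zero-point energy above the separated molecules at ωB97M-V/def2-TZVP//B3LYP-D3(BJ)/def2-SVP in the gas phase. Enthalpy brings a 6.9 kcal/mol barrier in enthalpy above the separated molecules at ωB97M-V/def2-TZVP//B3LYP-D3(BJ)/def2-SVP in the gas phase. For free energy the step has an 18.2 kcal/mol barrier in free energy (harmonic, 1 atm) above the separated molecules at ωB97M-V/def2-TZVP//B3LYP-D3(BJ)/def2-SVP in the gas phase. Treating the low modes after Grimme gives a 19.6 kcal/mol barrier in free energy (low modes after Grimme, 1 atm) above the separated molecules at ωB97M-V/def2-TZVP//B3LYP-D3(BJ)/def2-SVP in the gas phase.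

One choice remains. The standard state is the reference concentration at which a free energy is quoted, and for dissolved species it is the molar concentration, where a gas is referred to a pressure. The harmonic treatment on that footing gives a 16.3 kcal/mol barrier in free energy (harmonic, 1 M) above the separated molecules at ωB97M-V/def2-TZVP//B3LYP-D3(BJ)/def2-SVP in the gas phase. The Grimme treatment on the same footing gives a 17.7 kcal/mol barrier in free energy (low modes after Grimme, 1 M) above the separated molecules at ωB97M-V/def2-TZVP//B3LYP-D3(BJ)/def2-SVP in the gas phase.

One question is left: where does the count begin? The calculation also has a 13.7 kcal/mol barrier in electronic energy above the complex of the two partners at ωB97M-V/def2-TZVP//B3LYP-D3(BJ)/def2-SVP in the gas phase. The same starting point in free energy gives a 14.3 kcal/mol barrier in free energy (low modes after Grimme, 1 M) above the complex of the two partners at ωB97M-V/def2-TZVP//B3LYP-D3(BJ)/def2-SVP in the gas phase. Counted from the complex of the two partners the barrier in electronic energy at B3LYP-D3(BJ)/def2-SVP in the gas phase is 8.9 kcal/mol higher than counted from the separated molecules. The depth of the complex is no sharp number here: in a double-zeta basis close partners borrow each other's basis functions, and that lowers both the complex and the transition state by a few kcal/mol against the separated molecules.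

That leaves the question of where the step leads. The path closes with a reaction energy in electronic energy between the minima at the two ends of the path at ωB97M-V/def2-TZVP//B3LYP-D3(BJ)/def2-SVP in the gas phase that comes to -86.0 kcal/mol. The step also shows a reaction energy in electronic energy between the minima at the two ends of the path at B3LYP-D3(BJ)/def2-SVP in the gas phase that comes to -77.4 kcal/mol. Its two sides show a reaction energy in electronic energy between the separate, relaxed molecules of the two sides at ωB97M-V/def2-TZVP//B3LYP-D3(BJ)/def2-SVP in the gas phase that comes to -93.1 kcal/mol. The blind forecast of -66.0 kcal/mol for the reaction energy in electronic energy between the separate, relaxed molecules of the two sides at ωB97M-V/def2-TZVP//B3LYP-D3(BJ)/def2-SVP in the gas phase was 27.1 kcal/mol too high.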